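At the reactant end of the path every bond still stands as the left side of this scheme draws it: `[CH2:3]=[O+:7][O-:9].CS[C:8](C)=[CH2:6]>>CS[C@@:8]1(C)[CH2:3][O:7][O:9][CH2:6]1`. As drawn, from left to right, this step is a 1,3-dipolar cycloaddition of a carbonyl oxide to an alkene.

Take the carbonyl oxide `[CH2:3]=[O+:7][O-:9]` first. It is a chain of three heavy atoms: a methylene end, C3, double-bonded to O7, and O7 singly bonded to O9. O7 carries the formal positive charge and O9 the formal negative one. C3 bears two hydrogens and no other group. The alkene `CS[C:8](C)=[CH2:6]` has a methylene end as well, C6, double-bonded to C8. All the substitution of this step sits on C8, which carries a methyl group and a sulfur atom, and the sulfur carries a methyl group of its own. Of the four atoms that take on a new bond, C3, C8, O9 and C6, C8 is the one with groups on it. O7, the central oxygen, takes on no new bond; its neighbours are C3 and O9 on both sides of the scheme.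

Now read across to the product `CS[C@@:8]1(C)[CH2:3][O:7][O:9][CH2:6]1`. Two bonds form: C3-C8 joins the carbon end of the oxide to the substituted carbon of the alkene, and O9-C6 joins the end oxygen of the oxide to the methylene end of the alkene. No bond breaks outright. C3-O7 drops to a single bond, and C8-C6 drops to a single bond. The oxygen-oxygen bond is drawn single on both sides. The formal charges on O7 and O9 are gone, so the product is drawn with no charge at any atom. It is a five-membered ring of three carbons and two oxygens, running from C8 to C3, on to O7 and O9, then to C6 and back to C8, with the two oxygens joined as a peroxide. C8 keeps its methyl group and its sulfur group and now has four neighbours, none of them hydrogen, while C3 and C6 are the two ring methylene carbons on either side of it.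

How far have C3-C8 and O9-C6 come at the saddle point of this path, which has the endo shape?

A bond's progress is the share made of its change in Wiberg bond order from end to end of the path; the energies, electronic, in the gas phase, at B3LYP-D3(BJ)/def2-SVP, count from the complex of the two partners. The step has a barrier of 8.4 kcal/mol and a reaction energy of -51.8 kcal/mol. At the saddle point C3-C8 measures 2.35 Å (bond order 0.26) and O9-C6 measures 2.28 Å (bond order 0.25). At the saddle point the two forming bonds have come 26% of their way on the mean; its class, 97 steps computed alike, has a median of 21%, with eight of ten from 17% to 27%: this step lies at the upper edge of that span, within a point of its end. Halved at the median of their reaction energies, -52.6 kcal/mol, these steps show a median of 20% at the saddle points of the more downhill half and of 25% in the other half: in this class the bonds have come less far at the saddle points of the more downhill steps; this step is of the less downhill half. Three classes computed alike, in the order of their median reaction energies, each with that median and with the median of how far the bonds have come at its saddle points: this step's own class, 97 steps: -52.6 kcal/mol, 21%; 337 steps of the kind a retro-Diels-Alder loss of dinitrogen from a 3,6-dihydropyridazine to a diene: -31.5 kcal/mol, 39%; 72 steps of the kind a [2,3]-sigmatropic rearrangement of a propargylic sulfenate to an allenyl sulfoxide: +4.1 kcal/mol, 50%. A next step of this step's class has 6 points to allow for around the class's median: eight of ten or more of its steps keep within that; less far the more downhill that next step is. Endo and exo go by the alkene's methyl group here, and not by its thioether group. At the more reliable ωB97M-V/def2-TZVP the median reaction energy for the [2,3]-sigmatropic rearrangement of a propargylic sulfenate to an allenyl sulfoxide would be about -4 kcal/mol in place of +4.1 kcal/mol, so over half of the steps counted for it are downhill, not uphill.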